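`COC(=O)[N:4]=[N+:3]=[N-:2].C=CC[CH:9]=[CH2:8]>>C=CC[C@@H:9]1[N:2]=[N:3][N:4](C(=O)OC)[CH2:8]1`

`COC(=O)[N:4]=[N+:3]=[N-:2].C[CH:9]=[CH2:8]>>COC(=O)[N:4]1[N:3]=[N:2][C@H:9](C)[CH2:8]1`

The two reactions drawn here belong to one class: read from left to right, each is a 1,3-dipolar cycloaddition of an azide to an alkene.

The allyl member and the methyl member start from the same azide, drawn with a chain of three nitrogens, N4, N3 and N2. N4 carries a methyl ester group through its carbonyl carbon, and N2 is the free end of the chain. The same kind of alkene end meets it in each case: C8 is a terminal methylene carbon, double-bonded to C9, which carries one hydrogen. In both reactions no bond breaks; two new bonds form, N4-C8 and N2-C9. C8-C9 drops to a single bond, and N4-N3 drops to a single bond as well. The one group that changes sits on C9, an atom that gains a bond. In the allyl member it is an allyl group, whose own terminal double bond stays out of the reaction and is still there in the product. In the methyl member it is a methyl group, on the double bond of propene. Each product is a five-membered triazoline ring of N2, N3, N4, C8 and C9, with a double bond between N2 and N3, the ester group on N4 and the group in question on C9.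

Either member's barrier starts from the separated molecules; both kinds of energy are computed on one set of geometries, optimised at B3LYP-D3(BJ)/def2-SVP, with the harmonic frequencies from there; a gap is called only where it is larger than 1.0 kcal/mol; the level and the medium stay the same throughout: B3LYP-D3(BJ)/def2-SVP, in the gas phase; the zero-point-corrected energy is the electronic energy plus the zero-point energy of the harmonic vibrations.

For the allyl member the barrier in electronic energy is 12.4 kcal/mol, for the methyl member it is 13.9 kcal/mol: the allyl member has the lower barrier, by 1.5 kcal/mol.

The allyl member's barrier stands at 13.5 kcal/mol and the methyl member's at 15.1 kcal/mol in the zero-point-corrected energy; the gap is 1.6 kcal/mol, and the lower barrier is the allyl member's.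

The allyl member's barrier moves by +1.1 kcal/mol from electronic energy to the zero-point-corrected energy, the methyl member's by +1.2 kcal/mol; the gap, the methyl member's barrier less the allyl member's, goes from +1.5 kcal/mol to +1.6 kcal/mol: a move of 0.1 kcal/mol.

Among 837 counted pairs that 758 reactions of the class form, a barrier's move has a median size of 1.2 kcal/mol, a gap's move one of 0.1 kcal/mol, and eight of ten gaps move by no more than 0.2 kcal/mol; of the 487 pairs whose gap is called in electronic energy, the order in the zero-point-corrected energy is the same in 466, the reverse in none and too close to call in 21; this pair is one of those counted.

Should a further pair of this class come up, what the gap is in electronic energy serves as the estimate in the zero-point-corrected energy, and eight of ten stay within 0.2 kcal/mol of that; a barrier by itself moves by 1.2 kcal/mol in the median, at least twice as far as a gap (0.1 kcal/mol); these numbers leave aside how near the harmonic treatment comes to the truth.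

For this pair the gap's move is 0.1 kcal/mol: within the 0.2 kcal/mol that covers eight cases of ten; the order of the two holds, with the allyl member the lower in electronic energy as in the zero-point-corrected energy.

How often such an estimate holds was counted on some computed cases of the class; for further cases it may hold less often.

Outside that comparison, on the same geometries, the more reliable ωB97M-V/def2-TZVP gives electronic barriers of 19.9 kcal/mol for the allyl member and 21.1 kcal/mol for the methyl member.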